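`CO[C:5]([O:3][CH2:7][C:9](COC(C)=O)=[CH2:1])=[CH2:4]`

Six atoms carry every change of this step: C4, C5, O3, C7, C9 and C1. In the reactant `CO[C:5]([O:3][CH2:7][C:9](COC(C)=O)=[CH2:1])=[CH2:4]` they stand in an open chain. C4 is a terminal methylene carbon doubly bonded to C5, which also bears a methoxy group. C5 is joined through O3 to the methylene carbon C7, C7 is attached to C9, and C9 holds the second terminal methylene carbon, C1, together with an acetoxymethyl arm that takes no part. In the product `CO[C:5](=[O:3])[CH2:4][CH2:1][C:9](COC(C)=O)=[CH2:7]` the two chain ends are joined. C4-C1 forms and O3-C7 breaks. C5-O3 rises to a double bond, the carbonyl of a methyl ester, and C7-C9 rises to a double bond. C4-C5 drops to a single bond, and C9-C1 drops to a single bond. At the saddle point the six reacting atoms form a ring, and the optimised structure has it as a boat. The saddle point and the minima on both sides were located at B3LYP-D3(BJ)/def2-SVP in the gas phase; each of the other levels is a single point on those structures.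

How high is the barrier, and by how much does the number differ once another level is applied to the same structures? For what comes next, energies are given in electronic energy at B3LYP-D3(BJ)/def2-SVP in the gas phase, unless something else is named, and a barrier is counted from the reactant at its lowest located minimum.

The shifts are taken one level at a time. Set against B3LYP-D3(BJ)/def2-SVP, M06-2X/def2-TZVP//B3LYP-D3(BJ)/def2-SVP raises the barrier, counted from the reactant at its lowest located minimum, by 7.7 kcal/mol, both in electronic energy in the gas phase. Set against B3LYP-D3(BJ)/def2-SVP, ωB97M-V/def2-TZVP//B3LYP-D3(BJ)/def2-SVP raises the barrier, counted from the reactant at its lowest located minimum, by 5.7 kcal/mol, both in electronic energy in the gas phase. Two further levels share a name and differ in basis set. Set against B3LYP-D3(BJ)/def2-SVP, ωB97X-D/6-311+G(d,p)//B3LYP-D3(BJ)/def2-SVP raises the barrier, counted from the reactant at its lowest located minimum, by 4.5 kcal/mol, both in electronic energy in the gas phase. Set against B3LYP-D3(BJ)/def2-SVP, ωB97X-D/def2-SVP//B3LYP-D3(BJ)/def2-SVP raises the barrier, counted from the reactant at its lowest located minimum, by 6.4 kcal/mol, both in electronic energy in the gas phase.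

As for the barriers themselves, in the same order, keeping the structures of the saddle point and of the minima on both sides as B3LYP-D3(BJ)/def2-SVP gave them, the barrier in electronic energy above the reactant at its lowest located minimum in the gas phase is 21.3 kcal/mol at B3LYP-D3(BJ)/def2-SVP, 29.0 kcal/mol at M06-2X/def2-TZVP, 27.1 kcal/mol at ωB97M-V/def2-TZVP, 25.9 kcal/mol at ωB97X-D/6-311+G(d,p) and 27.8 kcal/mol at ωB97X-D/def2-SVP.

What does each of these levels give for the energy of the whole step? The geometry's own level yields a reaction energy in electronic energy between the separate, relaxed molecules of the two sides at B3LYP-D3(BJ)/def2-SVP in the gas phase that comes to -37.1 kcal/mol. Next comes a reaction energy in electronic energy between the separate, relaxed molecules of the two sides at M06-2X/def2-TZVP//B3LYP-D3(BJ)/def2-SVP in the gas phase that comes to -34.5 kcal/mol. The third entry is a reaction energy in electronic energy between the separate, relaxed molecules of the two sides at ωB97M-V/def2-TZVP//B3LYP-D3(BJ)/def2-SVP in the gas phase that comes to -37.7 kcal/mol. The calculation then finds a reaction energy in electronic energy between the separate, relaxed molecules of the two sides at ωB97X-D/6-311+G(d,p)//B3LYP-D3(BJ)/def2-SVP in the gas phase that comes to -39.5 kcal/mol. The series closes with a reaction energy in electronic energy between the separate, relaxed molecules of the two sides at ωB97X-D/def2-SVP//B3LYP-D3(BJ)/def2-SVP in the gas phase that comes to -38.5 kcal/mol.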